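In `CC(C)(C)[C:6](=[CH2:8])[CH-:5][N+:4](C)=[CH2:3]>>CC(C)(C)[C:6]1=[CH:5][N:4](C)[CH2:3][CH2:8]1` you have one bond to make, C3-C8, and none to break outright.

The step drawn here, read from left to right, is a 1,5-electrocyclisation of a C-vinyl azomethine ylide.

What stands on the left? An open-chain ylide, and you can read it from the nitrogen outward. N4 carries the formal plus charge and a methyl group, and it is double-bonded to the methylene end C3. C5, a carbon with one hydrogen, carries the formal minus charge and joins N4 to C6. C6 bears a tert-butyl group and is double-bonded to a further methylene end, C8.

And on the right? You now have a neutral molecule with no formal charges, built on a five-membered ring of four carbons and one nitrogen.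

What do you have to change in the drawing to get there? C3-C8 forms and closes the ring between the two methylene ends. N4-C3 drops to a single bond, C6-C8 drops to a single bond, and C5-C6 rises to a double bond. The formal charges on N4 and C5 are gone.

What sits at the two carbons of the new bond? C3 has two hydrogens and N4 as its neighbours, C8 has two hydrogens and C6, and the tert-butyl group stands on C6.

The two levels differ in how the energy is computed, not in the structures: the geometries are those of B3LYP-D3(BJ)/def2-SVP; the energies are electronic, in the gas phase; by reaction energy is meant the difference between the reactant and the product, each at its lowest located minimum. The reaction energy of this step is -41.7 kcal/mol at B3LYP-D3(BJ)/def2-SVP, -47.6 kcal/mol at ωB97M-V/def2-TZVP: a shift of -5.9 kcal/mol. Among the 124 steps counted for this class, the shift has its median at -6.4 kcal/mol; -8.1 kcal/mol to -3.9 kcal/mol holds eight of ten; this step, one of those counted, lies inside that span. As to a further step of the class, the reaction energy at ωB97M-V/def2-TZVP is estimated as the one at B3LYP-D3(BJ)/def2-SVP less 6.4 kcal/mol, allowing 2.5 kcal/mol, that span's farthest reach from its median; it is the shift's spread that the margin measures: how near either level comes to the true value is another matter. On this step: -41.7 kcal/mol less 6.4 kcal/mol gives -48.1 kcal/mol, where ωB97M-V/def2-TZVP gives -47.6 kcal/mol; the two values lie 0.5 kcal/mol apart, inside the margin.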